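A: Take the step `C[N:2]([CH2:5][CH:7]=[CH2:1])[C:6](c1ccccc1Cl)=[CH2:4]>>C/[N:2]=[C:6](/c1ccccc1Cl)[CH2:4][CH2:1][CH:7]=[CH2:5]`. The forecaster's first thought was that the allyl group would migrate from nitrogen to the end carbon of the enamine double bond, and that the nitrogen lone pair would collapse into a carbon-nitrogen double bond. The step drawn here, read from left to right, is a Claisen-type [3,3]-sigmatropic rearrangement of an allyl vinyl or allyl aryl ether, sulfide or amine.

B: What can be read off the drawing alone?

A: C4-C1 forms and N2-C5 breaks. C6-N2 rises to a double bond, and so does C5-C7. C4-C6 drops to a single bond, and so does C7-C1.

B: What did the forecaster make of that exchange of bonds?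

A: The forecaster reasoned that a weak carbon-nitrogen single bond and an enamine would be traded for a carbon-carbon single bond and a conjugated imine. The transition state should then be central, with both partial bonds substantially developed.

B: And the height of the barrier?

A: The forecaster reasoned that the boat should cost energy against a chair. The forecaster mistakenly assumed that the methyl group on nitrogen would lower the barrier somewhat against an oxygen analogue (in fact, neutral aza-Claisen rearrangements generally have higher barriers than their oxygen counterparts), but held that a migration from nitrogen to carbon should remain thermally demanding.

B: What about the two partial bonds?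

A: The forecaster expected C4-C1 to be longer than N2-C5 at the transition state, because the nitrogen bond would start shorter and the transition state would not be late.

B: Now the calculation. What does the saddle point look like?

A: In the optimised structure the six atoms N2, C5, C7, C1, C4 and C6 form a ring in a boat. The saddle point carries a single imaginary frequency of 457i cm-1.

B: Start with the new carbon-carbon bond.

A: The computed path has a C4-C1 distance of 1.54 Å at the product end of the path and a C4-C1 distance of 2.33 Å at the transition state. The forecast of 2.25 Å for C4-C1 proved 0.08 Å too short, which counts as a hit.

B: And the bond to nitrogen?

A: For that bond the calculation has an N2-C5 distance of 1.45 Å at the reactant end of the path and an N2-C5 distance of 2.13 Å at the transition state. The forecast of 1.98 Å for N2-C5 proved 0.15 Å too short, which counts as a hit.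

B: How far have the two bonds come at the saddle point?

A: Here by bond order is meant the Wiberg bond order in the IAO basis, by charge the IAO charge, at B3LYP-D3(BJ)/def2-SVP. The saddle point shows C4-C1 with a bond order of 0.35 at the transition state and N2-C5 with a bond order of 0.39. C4-C1 has made 36% of its change in bond order, and N2-C5 has made 61% of its change in bond order. On average the two forming and breaking bonds stand at 48% of their change in bond order. The blind forecast that the transition state would be central holds: this is a central transition state.

B: Do the two bonds keep time with each other?

A: At the transition state, C4-C1 is less advanced than N2-C5. The calculation assigns a synchronicity of 0.74 at the transition state. Along the path the bonds change in one stage.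

B: What happens to the charge on nitrogen?

A: N2 goes with a charge of -0.17 e on N2 at the reactant end of the path and a charge of -0.27 e on N2 at the transition state.

B: That leaves the energies. How do the two ends of the path compare?

A: For the energies, the setting, unless another is named: enthalpy, ωB97M-V/def2-TZVP//B3LYP-D3(BJ)/def2-SVP, the gas phase, with a barrier measured from the reactant at its lowest located minimum. Between the two ends the calculation places a -5.3 kcal/mol reaction energy in enthalpy between the reactant and the product, each at its lowest located minimum at ωB97M-V/def2-TZVP//B3LYP-D3(BJ)/def2-SVP in the gas phase.

B: And how high is the climb?

A: Keeping the structures of the saddle point and of the minima on both sides as B3LYP-D3(BJ)/def2-SVP gave them, the barrier in enthalpy above the reactant at its lowest located minimum in the gas phase is 42.6 kcal/mol at B3LYP-D3(BJ)/def2-SVP, 41.2 kcal/mol at B3LYP/6-31G(d), 46.5 kcal/mol at M06-2X/6-311+G(d,p), 48.2 kcal/mol at ωB97X-D/6-311+G(d,p) and 47.6 kcal/mol at ωB97M-V/def2-TZVP. The blind forecast of 32.0 kcal/mol for the barrier in enthalpy above the reactant at its lowest located minimum at ωB97M-V/def2-TZVP//B3LYP-D3(BJ)/def2-SVP in the gas phase proved 15.6 kcal/mol too low.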